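`[Au+:2]<-1(<-[C:1](C)#[C:6]1c1c(c(ccc1)NC(=[O:4])c1ccc(cc1)COc1ccccc1)[NH2:7])<-[P:3](C)(c1ccccc1)C`

Look first at what sits next to the metal. Au2 holds P3 and, side-on, the alkyne carbons C1 and C6. Here is the step: `[Au+:2]<-1(<-[C:1](C)#[C:6]1c1c(c(ccc1)NC(=[O:4])c1ccc(cc1)COc1ccccc1)[NH2:7])<-[P:3](C)(c1ccccc1)C>>[Au:2](<-[P:3](c1ccccc1)(C)C)[C:6]1c2c(c(ccc2)NC(c2ccc(cc2)COc2ccccc2)=[O:4])[NH2+:7][C:1]=1C`. The ligands of Au2 at the start include dimethylphenylphosphine. Now read outward from the alkyne. C1 carries a methyl group, and C6 is bonded to a benzene ring. On the ring carbon next to that bond sits an amino group, N7, which carries H7. The following ring carbon bears an amide nitrogen, and the carbonyl of that amide, with its oxygen O4, leads on to a second benzene ring with a phenoxymethyl group. The energies and coordinates were obtained with OrbMol v2 (a neural network potential). Which atoms move? As the drawing has it, C1-N7 forms, and Au2-C1 breaks. At the finish C1, C6, N7 and a pair of benzene carbons make up the new ring of an indole frame, with Au2 on C6 and H7 still on N7. What happens here is the closure of a five-membered ring by a neighbouring heteroatom on a gold-bound alkyne. The system holds a single positive charge, and the counterion was left out. The drawing leaves some things open, and you can ask them in turn. How far apart are C1 and N7 at the top? At the top C1-N7 is 2.40 Å, at the finish 1.50 Å. Does Au2 let go of C1 before N7 arrives? At the top Au2-C1 is 2.65 Å; it is 2.28 Å at the outset and 3.06 Å at the finish. Now follow the alkyne carbons. At the outset Au2-C6 is 2.32 Å, at the top 2.12 Å, at the finish 2.07 Å, and at the top C6-C1 comes to 1.25 Å; it is 1.23 Å at the outset and 1.34 Å at the finish. Then take the angles around the metal. The angle Au2-C6-C1 is 73° at the outset, 101° at the top and 127° at the finish, and the angle P3-Au2-C6 passes from 175° at the top to 180° at the finish. Does H7 keep its contact with O4 along the way? At the outset H7···O4 is 1.9 Å, at the top 1.9 Å, at the finish 1.7 Å. Now turn to the energies. OrbMol v2 approximates ωB97M-V/def2-TZVPD, and a small network taught at that level on like steps corrected its electronic energies. Zero-point energy is left out of the electronic energies. The zero is the starting form, with gas-phase electronic energy. You pay a 14.4 kcal/mol barrier to reach the top. One starting conformer underlies the barrier. The step ends 14.5 kcal/mol below its start, and from there you face a barrier of 28.9 kcal/mol for the way back.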